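`FC(F)(F)[C:9]([CH:2]=[CH2:4])=[CH2:7].NC(=O)[CH:1]=[CH2:3]`

Look at the ring of six reacting atoms that the saddle point holds: C4, C2, C9 and C7 from one molecule, C1 and C3 from the other. You can read the whole step off that ring. The four-carbon partner is `FC(F)(F)[C:9]([CH:2]=[CH2:4])=[CH2:7]`, with its trifluoromethyl group on C9, and the two-carbon partner is `NC(=O)[CH:1]=[CH2:3]`, with its amide group on C1. What has to happen? C4-C3 forms and C7-C1 forms, so a six-membered carbocycle closes. Inside the four-carbon unit, C4-C2 drops to a single bond and C9-C7 drops to a single bond, while C2-C9 rises to a double bond. C3-C1 drops to a single bond as well. What you end with is `NC(=O)[C@@H:1]1[CH2:7][C:9](C(F)(F)F)=[CH:2][CH2:4][CH2:3]1`, where the amide-bearing carbon C1 is joined to C7. The transition state is the exo one, with the four-carbon partner s-cis.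

Now for the bookkeeping, and please note it down: what follows is electronic energy at B3LYP-D3(BJ)/def2-SVP in the gas phase wherever nothing else is named, with each barrier counted from the separated molecules. The saddle point and the minima on both sides were optimised at that level, and every other level only re-evaluates the energy on those structures.

How high is the climb at the geometry's own level? The optimised structures yield a barrier of 8.1 kcal/mol in electronic energy above the separated molecules at B3LYP-D3(BJ)/def2-SVP in the gas phase. What do you get with the other basis set under the same name? You get a barrier of 11.5 kcal/mol in electronic energy above the separated molecules at B3LYP-D3(BJ)/def2-TZVP//B3LYP-D3(BJ)/def2-SVP in the gas phase. Next in line stands a barrier of 12.2 kcal/mol in electronic energy above the separated molecules at M06-2X/6-311+G(d,p)//B3LYP-D3(BJ)/def2-SVP in the gas phase. After that comes a barrier of 6.3 kcal/mol in electronic energy above the separated molecules at PBE0-D3(BJ)/def2-SVP//B3LYP-D3(BJ)/def2-SVP in the gas phase. The two remaining levels give a barrier of 12.0 kcal/mol in electronic energy above the separated molecules at ωB97X-D/def2-SVP//B3LYP-D3(BJ)/def2-SVP in the gas phase and a barrier of 14.4 kcal/mol in electronic energy above the separated molecules at ωB97M-V/def2-TZVP//B3LYP-D3(BJ)/def2-SVP in the gas phase.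

And what does the product side look like? For the geometry's own level the answer is a -51.3 kcal/mol reaction energy in electronic energy between the separate, relaxed molecules of the two sides at B3LYP-D3(BJ)/def2-SVP in the gas phase. The single points, in the same order, begin with a -42.6 kcal/mol reaction energy in electronic energy between the separate, relaxed molecules of the two sides at B3LYP-D3(BJ)/def2-TZVP//B3LYP-D3(BJ)/def2-SVP in the gas phase and a -51.0 kcal/mol reaction energy in electronic energy between the separate, relaxed molecules of the two sides at M06-2X/6-311+G(d,p)//B3LYP-D3(BJ)/def2-SVP in the gas phase. Then you have a -61.8 kcal/mol reaction energy in electronic energy between the separate, relaxed molecules of the two sides at PBE0-D3(BJ)/def2-SVP//B3LYP-D3(BJ)/def2-SVP in the gas phase, a -59.0 kcal/mol reaction energy in electronic energy between the separate, relaxed molecules of the two sides at ωB97X-D/def2-SVP//B3LYP-D3(BJ)/def2-SVP in the gas phase and a -50.6 kcal/mol reaction energy in electronic energy between the separate, relaxed molecules of the two sides at ωB97M-V/def2-TZVP//B3LYP-D3(BJ)/def2-SVP in the gas phase.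

How far does each barrier stand from the one you wrote down at the start? Take the levels once again in turn. Going from B3LYP-D3(BJ)/def2-SVP to B3LYP-D3(BJ)/def2-TZVP//B3LYP-D3(BJ)/def2-SVP, in electronic energy in the gas phase, raises the barrier, counted from the separated molecules, by 3.4 kcal/mol. Going from B3LYP-D3(BJ)/def2-SVP to M06-2X/6-311+G(d,p)//B3LYP-D3(BJ)/def2-SVP, in electronic energy in the gas phase, raises the barrier, counted from the separated molecules, by 4.1 kcal/mol. Going from B3LYP-D3(BJ)/def2-SVP to PBE0-D3(BJ)/def2-SVP//B3LYP-D3(BJ)/def2-SVP, in electronic energy in the gas phase, lowers the barrier, counted from the separated molecules, by 1.8 kcal/mol. Going from B3LYP-D3(BJ)/def2-SVP to ωB97X-D/def2-SVP//B3LYP-D3(BJ)/def2-SVP, in electronic energy in the gas phase, raises the barrier, counted from the separated molecules, by 3.9 kcal/mol. Going from B3LYP-D3(BJ)/def2-SVP to ωB97M-V/def2-TZVP//B3LYP-D3(BJ)/def2-SVP, in electronic energy in the gas phase, raises the barrier, counted from the separated molecules, by 6.3 kcal/mol.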